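For the step `C1C[C@H](O)C(C)(O[C@H]2CC[C@@](C)(O)[C@H]([C@]12C)CC[C:5]1=[C:8](C)[CH:2]C[C@@H]2[C@](O)(C)CCC([C@H]12)(C)C)C.[CH:7](=[CH2:3])C(=O)OC>>[CH2:3]([CH:7]C(=O)OC)[C@@H:2]1[C:8](C)=[C:5](CC[C@@H]2[C@](C)(O)CC[C@@H]3OC([C@@H](O)CC[C@@]23C)(C)C)[C@H]2C(C)(C)CC[C@@](O)(C)[C@H]2C1`, how high is the barrier and how long is C2-C3 in the transition structure?

The forecaster could see the structures and the bonds that change, and it could see no number from the calculation. In the substrate, C2 is drawn as the radical centre. It carries one hydrogen and is bonded to C8, which bears a methyl group and is joined to C5 by the drawn double bond. In the methyl acrylate, C3 is the methylene end of the alkene, and C7 bears the ester group. The new bond C2-C3 forms, C3-C7 turns into a single bond, and the product is drawn with its radical centre on C7. The step is an addition of a carbon radical to an alkene bearing an acceptor group.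

The forecaster pictured an allyl radical with its spin shared between C2 and C5. It reasoned that attack at the terminal carbon C3 would be favourable. The forecaster thought the ester group would lower the acceptor orbital of the alkene and would stabilise the spin on C7. The forecaster expected the radical to give up its allylic delocalisation in reaching the transition state, and it thought the stabilisation at C7 would repay only part of that cost. The barrier should therefore be clearly higher than for a simple alkyl radical. The forecaster also thought the large substrate would bind the methyl acrylate by dispersion, and it reasoned that losing some of those contacts would add to the barrier. With a stabilised radical and a moderate driving force, the transition state should be somewhat later than for reactive alkyl radicals. The forecaster expected it to be early enough for the forming bond to be long.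

Behind both geometries and energies stands a neural network potential, OrbMol v2. Turning to the calculation, barriers start from the complex of the two partners, in gas-phase electronic energy.

The addition has a barrier of 13.5 kcal/mol, and the blind forecast of 13.5 kcal/mol for the barrier proved right to the printed digit. Next comes a -5.8 kcal/mol reaction energy, from the first minimum to the last. The start is one located arrangement of the partners, in one conformer, which need not be the lowest.

Now the geometry. The alkene of the methyl acrylate shows C3-C7 at 1.33 Å at the reactant end of the path, C3-C7 measuring 1.37 Å at the saddle point and C3-C7 measuring 1.48 Å in the path's last minimum. In the ring, the calculation places C8-C2 measuring 1.38 Å at the path's reactant end, C8-C2 measuring 1.44 Å in the transition structure and C8-C2 measuring 1.51 Å at the product end. The neighbouring ring bond has a C8-C5 length of 1.40 Å at the reactant end of the path, C8-C5 measuring 1.36 Å in the transition structure and C8-C5 measuring 1.34 Å at the product end. For the new bond, the optimised structures give a C2-C3 distance of 1.56 Å in the path's last minimum. Beside it stands C2-C3 measuring 2.13 Å at the saddle point, and the forecast of 2.23 Å for C2-C3 lay 0.10 Å too long. The potential imitates ωB97M-V in def2-TZVPD.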